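Let us put both molecules on the board: the diene `Cl/[CH:7]=[CH:2]\[CH:8]=[CH2:9]` and the aldehyde `c1coc([CH:4]=[O:5])n1`. Chlorine sits on C7, at one end of the four-carbon chain, and the other end, C9, is a bare methylene end. The double bonds of the chain are C7-C2 and C9-C8, with C8-C2 single between them. In the second molecule, C4 carries a hydrogen and the oxazole ring, joined at the ring carbon between oxygen and nitrogen, and O5 is bonded to C4 alone.

We see two ways to pair these ends. On the meta paths C9-C4 forms and C7-O5 forms, giving `Cl[C@H:7]1[CH:2]=[CH:8][CH2:9][C@@H:4](c2ncco2)[O:5]1` on the exo path and `Cl[C@@H:7]1[CH:2]=[CH:8][CH2:9][C@@H:4](c2ncco2)[O:5]1` on the endo path. There the chlorine-bearing carbon is bonded to the ring oxygen. On the ortho paths C7-C4 forms and C9-O5 forms, giving `Cl[C@H:7]1[CH:2]=[CH:8][CH2:9][O:5][C@H:4]1c1ncco1` on the exo path and `Cl[C@H:7]1[CH:2]=[CH:8][CH2:9][O:5][C@@H:4]1c1ncco1` on the endo path. There the chlorine-bearing carbon is bonded to the carbon that carries the oxazole ring. On each path C4-O5 drops to a single bond, C2-C7 and C9-C8 drop to single bonds, and C8-C2 rises to a double bond. At each transition state the reacting atoms form a ring of six atoms.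

The forecaster reasoned that the chlorine on C7 would act as a weak donor and shift the largest occupied-orbital coefficient to C9. It expected C9 to pair with the electrophilic carbon C4, which would put both meta paths below both ortho paths. The forecaster mistakenly argued that an endo oxazole ring would meet the inward chlorine of the diene, when it is an exo ring that lies on the chlorine's side, and from that mistake concluded that exo should lie below endo within each pairing. The forecaster expected that the endo ortho path would be the worst of all.

The setting, unless another is named: electronic energy, ωB97M-V/def2-TZVP//B3LYP-D3(BJ)/def2-SVP, the gas phase, with a barrier measured from the separated molecules. For the four barriers, the blind forecast that the barriers would rise in the order the exo meta path, the endo meta path, the exo ortho path and the endo ortho path does not hold: in rising order of the barrier in electronic energy above the separated molecules at ωB97M-V/def2-TZVP//B3LYP-D3(BJ)/def2-SVP in the gas phase: the endo ortho path, 28.1 kcal/mol, and the endo meta path, 28.6 kcal/mol, about the same; the exo meta path, 29.9 kcal/mol, and the exo ortho path, 30.8 kcal/mol, about the same.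

Let us stay with the two endo paths. Side by side, the barrier in electronic energy above the separated molecules at ωB97M-V/def2-TZVP//B3LYP-D3(BJ)/def2-SVP in the gas phase of the endo ortho path and that of the endo meta path lie 0.5 kcal/mol apart, which counts as about the same. The endo ortho path and the endo meta path lie too close to name a winner. Over the four paths the calculation has a range of 2.7 kcal/mol between the lowest and the highest value of the barrier in electronic energy above the separated molecules at ωB97M-V/def2-TZVP//B3LYP-D3(BJ)/def2-SVP in the gas phase in the series.

How far have the new bonds come at the saddle points? By bond order is meant the Wiberg bond order in the IAO basis, by charge the IAO charge, at B3LYP-D3(BJ)/def2-SVP. We begin with the meta pairing. C9-C4 stands at 43% of its change in bond order at the transition state of the exo meta path, and C7-O5 stands at 37% of its change in bond order. C9-C4 stands at 41% of its change in bond order at the transition state of the endo meta path, and C7-O5 stands at 38% of its change in bond order. Placing these two saddle points on the path, the transition state of the exo meta path is early, and the transition state of the endo meta path is early.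

We turn now to the ortho pairing. C7-C4 stands at 40% of its change in bond order at the transition state of the exo ortho path, and C9-O5 stands at 44% of its change in bond order. At the transition state of the exo ortho path, C9-O5 and C7-C4 are about equally far along. C7-C4 stands at 43% of its change in bond order at the transition state of the endo ortho path, and C9-O5 stands at 42% of its change in bond order. Here again we can place the saddle points: the transition state of the exo ortho path is central, and the transition state of the endo ortho path is central.

What do the two ends of the diene chain carry at these points? The exo meta structure shows C9 with a charge of -0.28 e at the transition state of the exo meta path and C7 with a charge of 0.00 e. Its endo counterpart shows C9 with a charge of -0.28 e at the transition state of the endo meta path and C7 with a charge of 0.01 e. The exo ortho structure shows C7 with a charge of -0.17 e at the transition state of the exo ortho path and C9 with a charge of -0.10 e. Its endo counterpart shows C7 with a charge of -0.16 e at the transition state of the endo ortho path and C9 with a charge of -0.11 e.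

Now we go on to the four products. In rising order of the reaction energy in electronic energy between the separate, relaxed molecules of the two sides at ωB97M-V/def2-TZVP//B3LYP-D3(BJ)/def2-SVP in the gas phase: the endo meta path, -32.6 kcal/mol; the exo meta path, -31.5 kcal/mol; the endo ortho path, -27.9 kcal/mol; the exo ortho path, -25.9 kcal/mol.

Does the reaction energy go along with the barrier here?

Among the four paths, in three of the four pairs that differ in both, the lower barrier in electronic energy above the separated molecules at ωB97M-V/def2-TZVP//B3LYP-D3(BJ)/def2-SVP in the gas phase goes with the lower reaction energy between the separate, relaxed molecules of the two sides, in the other one with the higher.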